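Which bonds between the labelled atoms have to be made and broken in `N[C:6](=[O:9])/[CH:4]=[CH:1]/O>>N[C:6]1=[CH:4][CH:1](O)[O:9]1`, and what does the barrier of this step come to in two kinds of calculation? A class here gathers steps in which the same bonds change; in this step a carbon-oxygen bond forms, a carbon-carbon single bond becomes a double bond, a carbon-carbon double bond becomes a single bond and a carbon-oxygen double bond becomes a single bond; its fellow members are steps that start from one molecule, from a public data set, recomputed here. The sorting looks at the changing bonds and at which of them share an atom, at nothing beyond in the molecule; the members hold up to 9 non-hydrogen atoms. C1-O9 has to be made, while C1-C4, C6-C4 and C6-O9 each change their order and stay as bonds. The reactant is a primary amide. Its carbonyl carbon C6 carries the amino group, the carbonyl oxygen O9 and the alkene carbon C4. C4 bears one hydrogen and is doubly bonded to C1, and C1 bears one hydrogen and a hydroxyl group, drawn trans to the amide carbon across that double bond. The new bond joins the carbonyl oxygen to the hydroxyl-bearing carbon. C1-C4 drops to a single bond, C6-C4 rises to a double bond, and C6-O9 drops to a single bond. At the saddle point C1, C4, C6 and O9 form a ring of four atoms. The product has a new four-membered ring of three carbons and one oxygen: O9 now links C1 and C6, C1 is a saturated ring carbon with its hydroxyl group and hydrogen, and C6 bears the amino group on the new ring double bond. Both barriers are electronic energies in the gas phase, counted from the minimum at the reactant end of the path, on geometries from B3LYP-D3(BJ)/def2-SVP. At B3LYP-D3(BJ)/def2-SVP this step's barrier is 44.9 kcal/mol, at ωB97M-V/def2-TZVP 43.0 kcal/mol: a move by -1.9 kcal/mol. That move has a median of -2.1 kcal/mol in its class (123 steps computed alike) and runs from -4.3 kcal/mol to -0.6 kcal/mol in eight of ten: this step lies inside that span. The class moves by -2.1 kcal/mol in the median, by less than its allowance; on a single step the median may help or not; for a next step of this class computed alike, add the class's median to its barrier at B3LYP-D3(BJ)/def2-SVP and allow 2.2 kcal/mol either way for the barrier at ωB97M-V/def2-TZVP: of the steps counted, eight of ten or more bear that out. Taken as it is, this step's barrier at B3LYP-D3(BJ)/def2-SVP misses the one at ωB97M-V/def2-TZVP by 1.9 kcal/mol; the class's median added gives a sum of 42.8 kcal/mol, 0.2 kcal/mol away: within the allowance. This step is one of the 123 steps counted.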